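Start with what sits on the reacting atoms in `[cH:10]1[cH:2][n:11][n:6][cH:7][n:5]1.CC(C)[C:1](C)=[CH2:9]>>CC(C)[C@@:1]1(C)[C@H:7]2[N:6]=[N:11][C@H:2]([CH:10]=[N:5]2)[CH2:9]1`. On the azine side there are no substituents at all: C2, C7 and C10 each carry one hydrogen, and N5, N6 and N11 carry none. On the alkene side the two ends differ. C9 is a bare methylene end with two hydrogens, while C1 carries a methyl group and an isopropyl group and no hydrogen. The branching carbon of the isopropyl group stands right next to C1.

The step drawn here, read from left to right, is a Diels-Alder reaction of an azine with an alkene.

The ring partner, `[cH:10]1[cH:2][n:11][n:6][cH:7][n:5]1`, is a six-membered ring of three carbons and three nitrogens, drawn aromatic. Walking round it gives C10, C2, N11, N6, C7, N5 and back to C10. N11 and N6 are neighbours, and N5 stands alone between C7 and C10. The alkene, `[CH2:9]=[C:1](C)C(C)C`, has its one double bond between C9 and C1.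

Two bonds form, C2-C9 and C7-C1. C2 and C7 have two ring atoms between them on either way round the ring: N11 and N6 on one side, C10 and N5 on the other. C7 is flanked by two nitrogens, and C2 by one nitrogen and C10. The substituted alkene end C1 goes to the carbon between the two nitrogens, and the methylene end C9 goes to the carbon beside C10.

The bonding inside the old ring shifts as well. C2-N11, N6-C7, C10-C2 and C7-N5 each drop to a single bond. N11-N6 rises to a double bond, and C10-N5 rises to a double bond. On the alkene, C9-C1 drops to a single bond.

The product, `CC(C)[C@:1]1(C)[CH2:9][C@H:2]2[CH:10]=[N:5][C@@H:7]1[N:6]=[N:11]2`, keeps every atom of both partners in a bicyclic cage. C7 and C2 are its bridgeheads, each still with its hydrogen. Three bridges of two atoms link them: N6 and N11 joined by a double bond, N5 and C10 joined by a double bond, and C1 and C9 joined by a single bond. C1 now has four carbon neighbours: its methyl group, its isopropyl group, C7 and C9. C9 keeps its two hydrogens and sits between C1 and C2.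

At B3LYP-D3(BJ)/def2-SVP in the gas phase: electronic energies, counted from the complex of the two partners; a bond's progress is the share made of its change in Wiberg bond order between the path's two ends. This step's barrier is 24.8 kcal/mol and its reaction energy -4.4 kcal/mol. The saddle point has C2-C9 at 2.06 Å (bond order 0.47) and C7-C1 at 2.22 Å (bond order 0.36). At the saddle point the two forming bonds have come 44% of their way on the mean; its class, 210 steps computed alike, has a median of 42%, with eight of ten from 39% to 44%: this step lies at the upper edge of that span, within a point of its end. Of these steps the half with a reaction energy of -7.0 kcal/mol or under has its saddle points at a median of 41%, the other half at 43%: in this class the bonds have come less far at the saddle points of the more downhill steps; this step is of the less downhill half. Its class beside two others computed alike, in the order of their median reaction energies; each gives that median and the median of how far the bonds have come at the saddle points: 405 steps of the kind a 1,3-dipolar cycloaddition of a sulfine (a thiocarbonyl oxide) to an alkyne: -57.5 kcal/mol, 30%; 54 steps of the kind a ring closure of an alpha-diazoimine to a 1,2,3-triazole: -22.4 kcal/mol, 20%; this step's own class, 210 steps: -7.0 kcal/mol, 42%. On a next step of this step's class allow for 3 points to either side of the class's median: eight of ten or more of its steps lie within that; less far the more downhill that next step is. For steps of this kind the more reliable ωB97M-V/def2-TZVP puts the reaction energy about 6 kcal/mol lower than B3LYP-D3(BJ)/def2-SVP does, which would make it about -10 kcal/mol for this step. At ωB97M-V/def2-TZVP the median reaction energy for this step's class would be about -13 kcal/mol in place of -7.0 kcal/mol. At ωB97M-V/def2-TZVP the median reaction energy for the 1,3-dipolar cycloaddition of a sulfine to an alkyne would be about -50 kcal/mol in place of -57.5 kcal/mol.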